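The step as drawn is `C/[CH:9]=[CH:3]/[CH:5]=[CH2:2].CN(C)C(=O)C[CH:1]=[O:7]>>CN(C)C(=O)C[C@H:1]1[C@H:9](C)[CH:3]=[CH:5][CH2:2][O:7]1`. Which groups sit on or next to the reacting atoms? At one end of the diene, C9 carries a methyl group. At the other end, C2 is a bare methylene end. In the other partner, the aldehyde carbon C1 carries one hydrogen and a methylene link, and that methylene leads on to the dimethylamide group. O7 is the aldehyde oxygen and bears no further group.

As drawn, from left to right, this step is a hetero-Diels-Alder reaction of a diene with a heterodienophile.

Which bonds change? C9-C1 forms and C2-O7 forms, so a ring of six atoms closes in the product: C1, C9, C3, C5, C2 and O7. Within that ring, C3-C5 gains double-bond character, while C9-C3, C5-C2 and C1-O7 each drop to a single bond. The methyl group ends up on C9, right beside C1 with its amide side chain.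

How high is the saddle point, the exo one with its ring of six reacting atoms? The level is ωB97M-V/def2-TZVP//B3LYP-D3(BJ)/def2-SVP in the gas phase, the energies are given in electronic energy and a barrier is counted from the separated molecules, unless something else is named. For this step the calculation arrives at a 24.7 kcal/mol barrier at ωB97M-V/def2-TZVP//B3LYP-D3(BJ)/def2-SVP in the gas phase, in electronic energy, above the separated molecules.

From where is that barrier counted? The two partners also form a complex, and this minimum at the reactant end of the path is a starting point of its own. The same saddle point then carries a 26.5 kcal/mol barrier at ωB97M-V/def2-TZVP//B3LYP-D3(BJ)/def2-SVP in the gas phase, in electronic energy, above the complex of the two partners.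

How do the two zeros compare on the level that produced the geometries? Above the separated molecules, that level has an 18.1 kcal/mol barrier at B3LYP-D3(BJ)/def2-SVP in the gas phase, in electronic energy, above the separated molecules. Now the complex comes in as the zero. Counted from the complex of the two partners the barrier in electronic energy at B3LYP-D3(BJ)/def2-SVP in the gas phase is 4.5 kcal/mol higher than counted from the separated molecules. One caution: in a basis of this size each partner borrows the other's basis functions once the two are close, which lowers the complex and the transition state by a few kcal/mol against the separated molecules (basis-set superposition).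

What happens to the barrier when the geometries stay as they are and the level of the energy changes? On the geometries optimised at B3LYP-D3(BJ)/def2-SVP, the saddle point's and those of the minima on both sides, the barrier in electronic energy above the separated molecules in the gas phase comes to 18.1 kcal/mol at B3LYP-D3(BJ)/def2-SVP, 23.5 kcal/mol at M06-2X/6-311+G(d,p), 16.4 kcal/mol at PBE0-D3(BJ)/def2-SVP, 21.6 kcal/mol at ωB97X-D/def2-SVP and 24.7 kcal/mol at ωB97M-V/def2-TZVP.

How far does each of the other levels move from the geometry's own? Set against B3LYP-D3(BJ)/def2-SVP, M06-2X/6-311+G(d,p)//B3LYP-D3(BJ)/def2-SVP raises the barrier, counted from the separated molecules, by 5.4 kcal/mol; both barriers are in electronic energy in the gas phase. Next, set against B3LYP-D3(BJ)/def2-SVP, ωB97X-D/def2-SVP//B3LYP-D3(BJ)/def2-SVP raises the barrier, counted from the separated molecules, by 3.5 kcal/mol; both barriers are in electronic energy in the gas phase. Then, set against B3LYP-D3(BJ)/def2-SVP, PBE0-D3(BJ)/def2-SVP//B3LYP-D3(BJ)/def2-SVP lowers the barrier, counted from the separated molecules, by 1.7 kcal/mol; both barriers are in electronic energy in the gas phase.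

Where does the step lead? The calculation reports a reaction energy of -22.1 kcal/mol at B3LYP-D3(BJ)/def2-SVP in the gas phase, in electronic energy, between the minima at the two ends of the path. The step ends with a reaction energy of -25.4 kcal/mol at ωB97M-V/def2-TZVP//B3LYP-D3(BJ)/def2-SVP in the gas phase, in electronic energy, between the minima at the two ends of the path.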